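`FC(F)(F)c1cccc([C:3]#[N+:2][O-:8])c1.CC(=O)[C:7]#[CH:1]`

In the drawn structures, C3 of the nitrile oxide carries an aryl ring with a trifluoromethyl group, and C3 is bonded to N2, which is bonded to O8. In the alkyne, C7 bears an acetyl group and C1 bears a hydrogen. The step as drawn is `FC(F)(F)c1cccc([C:3]#[N+:2][O-:8])c1.CC(=O)[C:7]#[CH:1]>>CC(=O)[c:7]1[o:8][n:2][c:3](-c2cccc(C(F)(F)F)c2)[cH:1]1`. As drawn, from left to right, this step is a 1,3-dipolar cycloaddition of a nitrile oxide to an alkyne. The two new bonds are C3-C1 and O8-C7. The product ring has five atoms: C3, N2, O8, C7 and C1.

The forecaster reasoned that the acetyl group on C7 makes the alkyne electron poor. It reasoned that nitrile oxides are reactive dipoles and that a terminal alkyne with a conjugating acceptor is a good partner. The forecaster expected the aryl ring on C3 to offset that activation slightly. The forecaster expected a barrier below that of an unactivated alkyne. The forecaster reasoned that pi bonds of both partners are traded for new single bonds. It expected the aromatic ring of the product, with the ketone conjugated to it, to supply further driving force.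

Any energy for this step needs a stated reference: energies are given in electronic energy at ωB97M-V/def2-TZVP//B3LYP-D3(BJ)/def2-SVP in the gas phase and a barrier is counted from the separated molecules, unless something else is named. The climb to the saddle point comes out as a barrier of 11.9 kcal/mol at ωB97M-V/def2-TZVP//B3LYP-D3(BJ)/def2-SVP in the gas phase, in electronic energy, above the separated molecules. The blind forecast of 11.0 kcal/mol for the barrier in electronic energy above the separated molecules at ωB97M-V/def2-TZVP//B3LYP-D3(BJ)/def2-SVP in the gas phase turned out 0.9 kcal/mol too low, which counts as a hit.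

Another number for the same saddle point comes from changing the energy method while the structures stay fixed. Side by side, the barrier in electronic energy above the separated molecules in the gas phase, always with the saddle point and the minima on both sides as optimised at B3LYP-D3(BJ)/def2-SVP, comes to 7.2 kcal/mol at B3LYP-D3(BJ)/def2-SVP, 11.0 kcal/mol at M06-2X/6-31G(d), 9.3 kcal/mol at PBE0-D3(BJ)/def2-TZVP, 11.3 kcal/mol at ωB97X-D/def2-SVP and 11.9 kcal/mol at ωB97M-V/def2-TZVP. Among the shifts, with B3LYP-D3(BJ)/def2-SVP as the reference, M06-2X/6-31G(d)//B3LYP-D3(BJ)/def2-SVP gives a barrier, counted from the separated molecules, that is 3.8 kcal/mol higher, in electronic energy in the gas phase. Next, with B3LYP-D3(BJ)/def2-SVP as the reference, PBE0-D3(BJ)/def2-TZVP//B3LYP-D3(BJ)/def2-SVP gives a barrier, counted from the separated molecules, that is 2.1 kcal/mol higher, in electronic energy in the gas phase. Finally, with B3LYP-D3(BJ)/def2-SVP as the reference, ωB97X-D/def2-SVP//B3LYP-D3(BJ)/def2-SVP gives a barrier, counted from the separated molecules, that is 4.1 kcal/mol higher, in electronic energy in the gas phase.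

Beyond the saddle point lies the product. The path ends with a reaction energy of -82.2 kcal/mol at ωB97M-V/def2-TZVP//B3LYP-D3(BJ)/def2-SVP in the gas phase, in electronic energy, between the minima at the two ends of the path. The geometry's own level gives a reaction energy of -76.4 kcal/mol at B3LYP-D3(BJ)/def2-SVP in the gas phase, in electronic energy, between the minima at the two ends of the path. The calculation also yields a reaction energy of -88.6 kcal/mol at ωB97M-V/def2-TZVP//B3LYP-D3(BJ)/def2-SVP in the gas phase, in electronic energy, between the separate, relaxed molecules of the two sides. The blind forecast of -73.0 kcal/mol for the reaction energy in electronic energy between the separate, relaxed molecules of the two sides at ωB97M-V/def2-TZVP//B3LYP-D3(BJ)/def2-SVP in the gas phase turned out 15.6 kcal/mol too high.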